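Around the reacting atoms of `C[Si](C)(C)c1ccc[c:4]([O:3][C:2](C)=[S:7])c1>>C[Si](C)(C)c1ccc[c:4]([S:7][C:2](C)=[O:3])c1` sit a methyl group on C2 and a trimethylsilyl group on the six-membered benzene ring, with one ring carbon between the silicon-bearing carbon and C4. The step drawn here, read from left to right, is a 1,3 shift of an aryl group from oxygen to sulfur in O-aryl thiono compounds. In the reactant, C2 bears the methyl group, a double bond to S7 and a single bond to O3, and O3 joins C2 to the ring carbon C4. S7 is a terminal atom with no other partner, and both ring neighbours of C4 bear hydrogen. The chain runs from C4 through O3 and C2 to S7, with O3 and S7 both attached to C2, so the two end atoms of the shift are joined through that one carbon. Both molecules are neutral as drawn. In the step, C4-O3 breaks and C4-S7 forms, while O3-C2 rises to a double bond and C2-S7 drops to a single bond. New in the product is the link from the ring to sulfur: S7 bears C4 and C2, and O3 is a terminal carbonyl oxygen on C2. On geometries from B3LYP-D3(BJ)/def2-SVP throughout: electronic energies in the gas phase, with barriers from the reactant at its lowest located minimum. +2.1 kcal/mol: by so much this step's barrier moves from B3LYP-D3(BJ)/def2-SVP, 41.8 kcal/mol, to ωB97M-V/def2-TZVP, 43.9 kcal/mol. The median move among 253 steps of its class computed alike is +1.6 kcal/mol; the middle eight tenths reach from +1.0 kcal/mol to +2.2 kcal/mol: this step lies inside that span. With the median of the class added, the barrier at B3LYP-D3(BJ)/def2-SVP met the one at ωB97M-V/def2-TZVP within 0.6 kcal/mol in eight of ten or more of the counted steps; the same sum and allowance serve for a next step computed alike. 2.1 kcal/mol is this step's miss with nothing added, 0.5 kcal/mol its miss with the median added (41.8 kcal/mol gives 43.4 kcal/mol, against 43.9 kcal/mol at ωB97M-V/def2-TZVP); the second is within the allowance. The 253 steps counted include this step.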